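Start with the groups around the reacting atoms in `Clc1ccc([CH:7]=[N+:5]=[N-:9])cc1.c1coc(C[C:3]#[CH:6])n1>>Clc1ccc([C@@H:7]2[N:5]=[N:9][C:3](Cc3ncco3)=[CH:6]2)cc1`. C7 carries one hydrogen and a phenyl ring with a chlorine para to it, and it is bonded to N5, the middle nitrogen. N9 is the outer nitrogen and bears no group. C6 is the terminal carbon of a triple bond and carries one hydrogen. C3, at the other end of that triple bond, carries a methylene group, and that methylene links it to an oxazole ring at the ring carbon between oxygen and nitrogen.

As drawn, from left to right, this step is a 1,3-dipolar cycloaddition of a diazo compound to an alkyne.

Partner A is `[N-:9]=[N+:5]=[CH:7]c1ccc(Cl)cc1`, which bears N5, C7 and N9, and partner B is `[CH:6]#[C:3]Cc1ncco1`, which bears C3 and C6.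

Which bonds have to change? Two bonds form, C7-C6 and N9-C3, and the product carries a new ring of five atoms. C7-N5 drops to a single bond and C6-C3 drops to a double bond. C7 keeps its hydrogen and its aryl ring, and C6 keeps its hydrogen.

What might one picture from the structures alone? The forecaster expected partner A to act as a nucleophilic dipole with its largest frontier orbital on C7. It reasoned that C7-C6 would be further along than N9-C3 at the transition state. The forecaster expected C7-C6 to be the shorter of the two forming bonds, and it reasoned that the substituted C3 would keep N9 at a greater distance. The forecaster thought the alkyne only weakly activated and C7 mildly stabilised by the chlorophenyl ring, and it judged the barrier from those two points.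

How many stages does the path have? The path has a single stage.

How far apart are the reacting atoms at the saddle point? The optimised structure, which has a single imaginary frequency of 460i cm-1, shows lengths of 2.23 Å for C7-C6 and 2.31 Å for N9-C3 at the transition state. For the carbon-carbon contact, the forecast of 2.25 Å for C7-C6 came out 0.02 Å too long, which counts as a hit. The forecast of 2.45 Å for N9-C3 came out 0.14 Å too long, which counts as a hit. The path closes with C7-C6 measuring 1.50 Å at the product end of the path and N9-C3 measuring 1.44 Å.

Bond orders are Wiberg bond orders in the IAO basis, at B3LYP-D3(BJ)/def2-SVP. How far has each bond come on that measure? C7-C6 stands at 30% of its change in bond order at the transition state, and N9-C3 stands at 23% of its change in bond order. The blind forecast that C7-C6 would be further along than N9-C3 at the transition state has the numbers leaning in its favour: they put C7-C6 ahead, though not by enough on every measure for a firm call. The bonds already present in the partners stand at a C7-N5 bond order of 1.26 at the transition state, a C6-C3 bond order of 2.56 and an N9-N5 bond order of 2.28.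

Where does this place the saddle point between the two ends? On average the two forming bonds stand at 26% of their change in bond order, and this is an early transition state.

How high is the climb to it? Here the level is M06-2X/def2-TZVP//B3LYP-D3(BJ)/def2-SVP in the gas phase, energies are told in electronic energy and a barrier is measured from the separated molecules, save where something else is named. The calculation gives a 17.8 kcal/mol barrier in electronic energy above the separated molecules at M06-2X/def2-TZVP//B3LYP-D3(BJ)/def2-SVP in the gas phase. The blind forecast of 13.0 kcal/mol for the barrier in electronic energy above the separated molecules at M06-2X/def2-TZVP//B3LYP-D3(BJ)/def2-SVP in the gas phase came out 4.8 kcal/mol too low.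

What does it take to bend each partner into shape? The electronic distortion energy of partner B at B3LYP-D3(BJ)/def2-SVP in the gas phase, 8.6 kcal/mol, is smaller than that of partner A, 17.6 kcal/mol. Once bent, the two partners meet with an electronic interaction energy of -13.8 kcal/mol between the two distorted partners at the transition state at B3LYP-D3(BJ)/def2-SVP in the gas phase.

Where does the step end? The computed step closes with a -49.3 kcal/mol reaction energy in electronic energy between the separate, relaxed molecules of the two sides at M06-2X/def2-TZVP//B3LYP-D3(BJ)/def2-SVP in the gas phase.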